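Let us start with the left-hand molecule on the board, `C[N+:8](=[CH2:2])[N-:1]C(=O)C(F)(F)F`. N8 carries a methyl group, the formal positive charge and a double bond to the methylene end C2, and its neighbour N1 carries the formal negative charge and a trifluoroacetyl group. The partner is `c1cc(C[C:4]#[CH:6])co1`. C6 is the terminal carbon, with one hydrogen on it, and C4 carries a methylene link to a furan ring.

On the right-hand side we draw `C[N:8]1[CH2:2][C:4](Cc2ccoc2)=[CH:6][N:1]1C(=O)C(F)(F)F`. This product holds a five-membered ring with two neighbouring nitrogens. Reading across, two bonds form: C2-C4 and N1-C6. C2-N8 drops to a single bond. C4-C6 is drawn triple on the left and double on the right. As drawn, from left to right, this step is a 1,3-dipolar cycloaddition of an azomethine imine to an alkyne.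

What we want to ask is plain. How high is the barrier to this step, what energy separates the two sides, and how far do these numbers differ from one level to the next? The level is B3LYP-D3(BJ)/def2-SVP in the gas phase, the energies are given in electronic energy and a barrier is counted from the separated molecules, unless something else is named. We keep one set of structures throughout: the saddle point and the minima on both sides are optimised at B3LYP-D3(BJ)/def2-SVP, and each other level is a single point on them.

We begin at the geometry's own level, where the calculation finds a barrier that comes to 5.1 kcal/mol in electronic energy above the separated molecules at B3LYP-D3(BJ)/def2-SVP in the gas phase. For the two sides, the same level gives a reaction energy of -62.6 kcal/mol in electronic energy between the separate, relaxed molecules of the two sides at B3LYP-D3(BJ)/def2-SVP in the gas phase.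

Now let us keep the basis set and strike out the dispersion term. What does the barrier come to then? Here we write down a barrier that comes to 14.6 kcal/mol in electronic energy above the separated molecules at B3LYP/def2-SVP//B3LYP-D3(BJ)/def2-SVP in the gas phase. And what separates the two sides there? Beside it goes a reaction energy of -54.3 kcal/mol in electronic energy between the separate, relaxed molecules of the two sides at B3LYP/def2-SVP//B3LYP-D3(BJ)/def2-SVP in the gas phase. At B3LYP-D3(BJ)/def2-SVP, in electronic energy, the D3(BJ) dispersion term lowers the barrier, counted from the separated molecules, by 9.5 kcal/mol.

One change remains on our list: the dispersion term stays on and the basis set is exchanged. What stands on the board for the barrier now? The calculation arrives at a barrier that comes to 4.0 kcal/mol in electronic energy above the separated molecules at B3LYP-D3(BJ)/6-31G(d)//B3LYP-D3(BJ)/def2-SVP in the gas phase. For the two sides, we note a reaction energy of -63.1 kcal/mol in electronic energy between the separate, relaxed molecules of the two sides at B3LYP-D3(BJ)/6-31G(d)//B3LYP-D3(BJ)/def2-SVP in the gas phase. From B3LYP-D3(BJ)/def2-SVP to B3LYP-D3(BJ)/6-31G(d)//B3LYP-D3(BJ)/def2-SVP the barrier, counted from the separated molecules, falls by 1.1 kcal/mol; both barriers are in electronic energy in the gas phase.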